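`C/[CH:1]=[N+:5](/C)[O-:8].FC[C:4]#[CH:6]>>C[C@@H:1]1[N:5](C)[O:8][C:4](CF)=[CH:6]1`

`C/[CH:1]=[N+:5](/C)[O-:8].COCC[C:4]#[CH:6]>>COCC[C:4]1=[CH:6][C@H:1](C)[N:5](C)[O:8]1`

The pair shown is made of two reactions of a single class: from left to right as drawn, a 1,3-dipolar cycloaddition of a nitrone to an alkyne each time.

The fluoro member and the methoxymethyl member have the same nitrone on the left-hand side, `C/[CH:1]=[N+:5](/C)[O-:8]`, in which C1 carries a methyl group and a hydrogen and is doubly bonded to N5, while N5 carries a methyl group and O8; N5 bears a formal positive charge and O8 a formal negative charge. Beside it stands a terminal alkyne with a triple bond between C4 and C6: C6 carries a hydrogen, and C4 a methylene carbon. That alkyne is `[CH:6]#[C:4]CF` in the fluoro member and `[CH:6]#[C:4]CCOC` in the methoxymethyl member. The right-hand side of each reaction is a single molecule, `C[C@H:1]1[CH:6]=[C:4](CF)[O:8][N:5]1C` and `COCC[C:4]1=[CH:6][C@H:1](C)[N:5](C)[O:8]1` in the same order, with a five-membered ring of C1, N5, O8, C4 and C6 and no formal charges. Two bonds are new there: C1-C6 forms, and O8-C4 forms. C1-N5 drops to a single bond, and C6-C4 drops to a double bond. The changed group stands on the methylene carbon: a fluoro group in the fluoro member, a methoxymethyl group in the methoxymethyl member. On the left-hand side that methylene carbon is bonded to the alkyne carbon C4, on the right-hand side to the ring carbon C4, so on each side one carbon lies between the changed group and C4, an atom whose bonds change.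

The reaction energies compared are electronic ones, for the gas phase; a reaction energy is, for both members, the difference between the separate, relaxed molecules of the two sides, left-hand side subtracted from right-hand side; reaction energies are ranked with their signs, the more negative being the lower, and not ranked at 1.0 kcal/mol or less apart; the structures of reactants and products were optimised once, at B3LYP-D3(BJ)/def2-SVP, and both levels use them. The reaction energies at B3LYP-D3(BJ)/def2-SVP are -50.8 kcal/mol (the fluoro member) and -49.9 kcal/mol (the methoxymethyl member): a difference of 0.9 kcal/mol, too close to call. At B3LYP-D3(BJ)/def2-TZVP, -42.8 kcal/mol is computed as the reaction energy of the fluoro member, -41.2 kcal/mol as that of the methoxymethyl member; the difference comes to 1.6 kcal/mol, and the lower value belongs to the fluoro member. On paper, the methoxymethyl member's reaction forwards and the fluoro member's backwards add up to an exchange, whose energy is the methoxymethyl member's reaction energy less the fluoro member's. Between B3LYP-D3(BJ)/def2-SVP and B3LYP-D3(BJ)/def2-TZVP the shifts in reaction energy are +8.0 kcal/mol for the fluoro member, +8.7 kcal/mol for the methoxymethyl member; with its sign, the difference is +0.9 kcal/mol before and +1.6 kcal/mol after the change, 0.7 kcal/mol apart. Within the class (301 counted pairs from 307 reactions), signs aside, the median is 7.6 kcal/mol for a reaction energy's shift and 0.6 kcal/mol for a difference's change, and 1.0 kcal/mol bounds the change in eight pairs out of ten; 193 pairs can be ranked at B3LYP-D3(BJ)/def2-SVP, and at B3LYP-D3(BJ)/def2-TZVP the ranking is unchanged in 177, reversed in none and lost, as too close, in 16; this pair was itself counted. For a pair of the class that was not counted, take the difference at B3LYP-D3(BJ)/def2-TZVP to be its value at B3LYP-D3(BJ)/def2-SVP: within 1.0 kcal/mol of that value eight times out of ten; of the 193 ranked pairs the ranking survives in 177; one reaction energy alone shifts by 7.6 kcal/mol in the median, at least double the 0.6 kcal/mol of a difference; what is measured is the change of level, not the error of either level. In this pair the difference changes by 0.7 kcal/mol, within the rule's 1.0 kcal/mol; and a ranking is possible at B3LYP-D3(BJ)/def2-TZVP (the fluoro member lower) but not at B3LYP-D3(BJ)/def2-SVP.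

How often such an estimate holds was counted on some computed cases of the class; for further cases it may hold less often.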